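The bonds that have to be made and changed can be read straight off `C[CH:2]=[C:3]=O.CC(C)[CH:4]=[C:8]=O>>CC(C)[C@@H:4]1[C:3](=O)[C@@H:2](C)[C:8]1=O`. C2-C8 forms, and C3-C4 forms. C2-C3 drops to a single bond, and C4-C8 drops to a single bond. Does any bond break outright? No: you can check that every atom keeps the neighbours it starts with.

Now look at the two partners. One carries a methyl group and a hydrogen on C2, and its C3 holds the oxygen. The other carries an isopropyl group and a hydrogen on C4, and its C8 holds the oxygen. Both are ketenes: a carbon-carbon double bond runs straight into a carbon-oxygen double bond, so C3 and C8 each stand between two double bonds.

What happens at each carbon? C2 starts with three neighbours, the methyl carbon, the hydrogen and C3, and ends with four, with C8 added. C4 does the same thing with its isopropyl carbon, its hydrogen and C8, and C3 is its new neighbour. C3 starts with two neighbours, C2 and the oxygen, and ends with three. C8 starts with C4 and the oxygen, and it ends with C2 as its third neighbour. The carbon-oxygen double bonds at C3 and C8 stay double as drawn.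

Now walk round the product: C4, C3, C2, C8, and back to C4. What have you got? A four-membered carbon ring, in which two ketone carbons alternate with two carbons that bear the alkyl groups.

How high is the saddle point that leads from the two partners to this ring?

No structure was relaxed in a solvent: each number there rests on single points at the gas-phase geometries and is set against the gas phase; energies are electronic, at B3LYP-D3(BJ)/def2-SVP, the barrier counted from the complex of the two partners; 0.5 kcal/mol or less counts as about the same. For this step the calculation gives a barrier of 18.3 kcal/mol in the gas phase. For acetonitrile, the conductor-like model lowers the barrier by 6.5 kcal/mol; SMD lowers it by 6.7 kcal/mol. For toluene, the conductor-like model lowers the barrier by 3.4 kcal/mol; SMD lowers it by 3.0 kcal/mol. Of the two solvents in the conductor-like model, acetonitrile gives the lower barrier, by 3.1 kcal/mol. The charges are IAO charges. The labelled atoms are the carbons C2, C3, C4 and C8 as drawn, where C2-C8 forms, C3-C4 forms, C2-C3 drops to a single bond and C4-C8 drops to a single bond. Signs aside, the labelled atoms bear 0.22 e less charge at the transition state than at the reactant end of the path. Of every 100 steps computed alike whose labelled atoms bear over 0.10 e less charge, signs aside, at the transition state, acetonitrile in the conductor-like model lowers the barrier in 31, leaves it about the same in 37 and raises it in 32: this step is one of the 31 with the lower barrier; in SMD acetonitrile lowers this step's barrier.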